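Start with what sits on and next to the reacting atoms in `C[N:6]=[N+:9]=[N-:5].CC(=O)O[C:3]1=[CH:8]CCC1>>CC(=O)O[C@:3]12CCC[C@H:8]1[N:6](C)[N:9]=[N:5]2`: a methyl group on N6 of the azide, and an acetate oxygen on C3 of the alkene. As drawn, from left to right, this step is a 1,3-dipolar cycloaddition of an azide to an alkene. What is each molecule? One is methyl azide, a chain of three nitrogens, N6, N9 and N5, with the methyl carbon on N6 at one end. As drawn, N9 in the middle carries a formal positive charge, and N5 at the other end carries a formal negative charge. The other molecule is an acetate ester of a cyclopentene: a ring of five carbons, of which C3 and C8 share the double bond and the remaining three are methylene carbons. What does each alkene carbon bear? C3 has no hydrogen; it holds the ester oxygen, C8 and one ring methylene. C8 holds one hydrogen, C3 and the other neighbouring ring methylene. Which bonds change? Two bonds form, N6-C8 and N5-C3, each joining an end of the nitrogen chain to an alkene carbon. C8-C3 drops to a single bond, and N6-N9 drops to a single bond. N9-N5 is drawn as a double bond on both sides of the arrow. What is new in the product? A five-membered ring of N6, N9, N5, C3 and C8 now shares the C3-C8 bond with the carbocycle, and neither nitrogen carries a formal charge. C3 bears the ester oxygen and N5, C8 bears its hydrogen and N6, and both carbons are drawn as stereocentres. Both barriers are electronic energies in the gas phase, counted from the separated molecules, on geometries from B3LYP-D3(BJ)/def2-SVP. From B3LYP-D3(BJ)/def2-SVP to B3LYP-D3(BJ)/def2-TZVP this step's barrier goes from 11.3 kcal/mol to 15.9 kcal/mol: by +4.6 kcal/mol. Among the 443 steps of its class computed alike the median move is +4.2 kcal/mol; between +3.4 kcal/mol and +5.3 kcal/mol lie eight of ten: this step lies inside that span. Add the class's median to a barrier at B3LYP-D3(BJ)/def2-SVP: in eight of ten or more of these steps the sum lay within 1.1 kcal/mol of the barrier at B3LYP-D3(BJ)/def2-TZVP; on a next step of the class allow for as much. Tried on this step: 15.5 kcal/mol expected, 15.9 kcal/mol found at B3LYP-D3(BJ)/def2-TZVP: off by 0.4 kcal/mol, inside the allowance.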